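The forecaster in this case could see the structures, the bonds that change, the level and the medium, and it could see no number of the calculation. This discussion keeps that division and takes the structures first. The reaction as drawn is `C1CC1[N+:1](=[CH2:9])[O-:2].C[C:8](CO)=[CH2:6]>>C[C@:8]1(CO)[CH2:9][N:1](C2CC2)[O:2][CH2:6]1`.

As drawn, from left to right, this step is a 1,3-dipolar cycloaddition of a nitrone to an alkene.

Partner A is `[CH2:9]=[N+:1]([O-:2])C1CC1`, which bears N1, O2 and C9, and partner B is `[CH2:6]=[C:8](C)CO`, which bears C6 and C8. In partner A, N1 carries the formal positive charge and a cyclopropyl group, O2 carries the formal negative charge, and C9 is the methylene end. In partner B, C6 is the terminal methylene, while C8 bears a methyl group and a hydroxymethyl group. The drawing has C9-C8 and O2-C6 as new bonds. C9-N1 drops to a single bond, and C8-C6 drops to a single bond. The drawn product carries a five-membered ring. C8 ends up as a quaternary centre.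

From this much alone, the reasoning went as follows. The forecaster reasoned that attachment of C9 at the doubly substituted C8 would be the more demanding way of joining the partners. The forecaster expected a barrier above that of a typical nitrone addition for this reason. The forecaster judged that the two forming bonds should be unequal at the saddle point. O2 should reach the open terminal carbon C6 easily. The forecaster reasoned that O2-C6 should therefore be the shorter distance, and that C9-C8 should be the longer one. Both distances would lie beyond single-bond lengths, and both reacting ends would be only partly pyramidalized. The forecaster concluded that the transition state should sit roughly midway along the path.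

The calculation takes over at this point, and the energy of the path comes first. Unless the sentence names something else, read every energy as free energy (harmonic, 1 atm) at ωB97X-D/def2-TZVP on geometries from B3LYP-D3(BJ)/def2-SVP in the gas phase and every barrier as measured from the complex of the two partners. Along the path the bonds change in one stage. Overall, the path comes to a -9.9 kcal/mol reaction energy in free energy (harmonic, 1 atm) between the minima at the two ends of the path at ωB97X-D/def2-TZVP//B3LYP-D3(BJ)/def2-SVP in the gas phase. For the climb to the saddle point, on the geometries optimised at B3LYP-D3(BJ)/def2-SVP, the saddle point's and those of the minima on both sides, the barrier in free energy (harmonic, 1 atm) above the complex of the two partners in the gas phase comes to 28.0 kcal/mol at B3LYP-D3(BJ)/def2-SVP, 27.0 kcal/mol at B3LYP-D3(BJ)/6-31G(d), 28.1 kcal/mol at M06-2X/6-31G(d), 28.9 kcal/mol at ωB97X-D/def2-SVP and 30.6 kcal/mol at ωB97X-D/def2-TZVP. The blind forecast of 25.0 kcal/mol for the barrier in free energy (harmonic, 1 atm) above the complex of the two partners at ωB97X-D/def2-TZVP//B3LYP-D3(BJ)/def2-SVP in the gas phase turned out 5.6 kcal/mol too low.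

What does reaching that point ask of each partner? The electronic distortion energy of partner A at B3LYP-D3(BJ)/def2-SVP in the gas phase, 15.4 kcal/mol, and that of partner B, 14.9 kcal/mol, are about the same. Once distorted, the partners meet with an electronic interaction energy of -19.4 kcal/mol between the two distorted partners at the transition state at B3LYP-D3(BJ)/def2-SVP in the gas phase. For the frontier orbitals, the gap from the HOMO of partner A to the LUMO of partner B at B3LYP-D3(BJ)/def2-SVP, 6.5 eV, is larger than the gap from the HOMO of partner B to the LUMO of partner A at B3LYP-D3(BJ)/def2-SVP, 6.1 eV.

The geometry is the next question, and the saddle point treated here has the endo shape. At the carbon end, the optimised structure has C9-C8 at 2.08 Å at the transition state; the forecast of 2.30 Å for C9-C8 turned out 0.22 Å too long. The oxygen end shows O2-C6 at 2.12 Å. The forecast of 2.10 Å for O2-C6 turned out 0.02 Å too short, which counts as a hit. For comparison, the path closes with C9-C8 at 1.55 Å at the product end of the path and O2-C6 at 1.43 Å.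

Lengths alone leave open how much bonding exists at the saddle point, and the electronic description addresses that. The charges are IAO charges and the bond orders are of Wiberg's kind, in the IAO basis, at B3LYP-D3(BJ)/def2-SVP. The forming bonds stand at a C9-C8 bond order of 0.44 at the transition state and an O2-C6 bond order of 0.37. The two bonds drawn double in the partners carry a C9-N1 bond order of 1.32 and a C8-C6 bond order of 1.45.

The charges come next, atom by atom. The path starts from -0.52 e on O2 at the reactant end of the path and reaches -0.43 e on O2 at the transition state. The terminal carbon of partner B shows -0.32 e on C6 at the reactant end of the path and then -0.24 e on C6 at the transition state. Between the two molecules, the calculation has a net charge of -0.01 e on partner A at the transition state and a net charge of 0.01 e on partner B at the transition state.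

How far have the new bonds come? C9-C8 has made 46% of its change in bond order at the transition state, and O2-C6 has made 39% of its change in bond order. The two forming bonds have made 42% of their change in bond order on average. The blind forecast that the transition state would be central holds: the saddle point is central.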